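`C[c:5]1[n:8][n:1][n:2](-c2cccc(-c3ccc(Br)cc3)c2)[n:6]1`

The bonds to be broken, C5-N8 and N2-N1, stand in the labelled reaction `C[c:5]1[n:8][n:1][n:2](-c2cccc(-c3ccc(Br)cc3)c2)[n:6]1>>C[C:5]#[N+:6][N-:2]c1cccc(-c2ccc(Br)cc2)c1.[N:8]#[N:1]`. The step drawn here, read from left to right, is a loss of dinitrogen from a 2-substituted tetrazole to a nitrile imine. The tetrazole `C[c:5]1[n:8][n:1][n:2](-c2cccc(-c3ccc(Br)cc3)c2)[n:6]1` is a five-membered ring of one carbon and four nitrogen atoms, linked in the sequence C5, N8, N1, N2, N6 and closed by the bond from N6 to C5. C5 carries a methyl group. N2 carries the aryl group, a phenyl ring that bears a para-bromophenyl ring at its meta position. N1, N6 and N8 carry no substituent. C5-N8 ends at N8 and N2-N1 ends at N1, two neighbours in the ring, and the ring is cut on either side of this pair. One reactant gives two products. The pair N8 and N1 leaves as dinitrogen `[N:8]#[N:1]`, drawn with a triple bond between its two atoms. The remaining three ring atoms make up the open chain of the nitrile imine `C[C:5]#[N+:6][N-:2]c1cccc(-c2ccc(Br)cc2)c1`, in which C5 is joined to N6 by a triple bond and N6 to N2 by a single bond. N6 bears a formal positive charge and N2 a formal negative charge. The methyl group stands at the C5 end of this chain and the aryl group at the N2 end. Each barrier stands above the reactant at its lowest located minimum; every structure stays as optimised in the gas phase; a solvent model changes the energy alone; every barrier here is an electronic energy at B3LYP-D3(BJ)/def2-SVP. For this step the calculation gives a barrier of 39.0 kcal/mol in the gas phase and of 39.6 kcal/mol in a conductor-like polarizable continuum model of toluene: the change of medium shifts the barrier by +0.6 kcal/mol. Among the steps counted for the class, 274 in all, the median shift of the barrier is +1.7 kcal/mol; eight of ten lie between +0.6 kcal/mol and +2.0 kcal/mol; this step, itself counted, lies at the lower edge of that span. With a further step of the class in view, the class's rule gives that step's barrier in the conductor-like model of toluene as the one in the gas phase plus 1.7 kcal/mol, plus or minus 1.1 kcal/mol, the span's greatest distance from the median; the margin speaks of the shift alone and leaves open whether the continuum model is right; more than half of the median shift is margin here (1.1 kcal/mol of 1.7 kcal/mol): the direction carries to a further step, the size much less so. Worked through for this step, 39.0 kcal/mol plus 1.7 kcal/mol equals 40.7 kcal/mol, and the calculation in the conductor-like model of toluene has 39.6 kcal/mol, and that leaves 1.1 kcal/mol, inside the margin; with nothing added the gap would be 0.6 kcal/mol: on this step the rule does worse than leaving the barrier as it is.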